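How high is the barrier to the turn about the marked bond in each of these three molecules, and how do the barriers rank? Geometries and energies come from OrbMol v2 (a neural network potential). We go to the board and begin with `Fc1ccc(-c2ccn[c:9]3c2cc[n+:2]([O-:8])[c:4]3-[c:1]2[cH:6]ccc[c:7]2[O:5][CH3:3])c(F)c1`, case A, where C1-C4 ties a benzene ring to a fused ring system with a nitrogen in each ring, and a difluorophenyl group hangs from the far ring. Next to the axis of case A, C7 bears a methoxy group, C6 bears a hydrogen, C9 belongs to a fused ring and N2 bears an N-oxide oxygen. We take the benzene ring and walk it round the bond. At the saddle point C7 of case A faces N2 and C6 faces C9. At the start the twist about C1-C4 of case A is about 65°, at the transition state 7°, at the end about 80°. O5-C7 of case A turns as well on the way. On the edge where C7 of case A faces N2, the closest contact at the saddle point is H3···O8 at 2.42 Å.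

Next we draw `COc1cccc(-n2c3nc(NC4CC4)n[cH:16][c:17]3[n:13](-[c:14]3[c:10](OC)ccc[cH:15]3)[c:12]2=O)c1`, case B, where N13-C14 ties a benzene ring to a ring nitrogen of a fused system; that system also carries a cyclopropylamino group and a second aryl ring with its own methoxy group. Next to the axis of case B, C10 bears a methoxy group, C15 bears a hydrogen, C17 belongs to a fused ring and C12 bears a carbonyl oxygen. Here we hold the fused system still and swing the aryl ring round. Going through the plane brings C17 of case B past C15 and C12 past C10. The angle between the two ring planes of case B moves from about 70° through 7° in the transition structure to about 70°. At the transition state, where C17 of case B meets C15, H16···H15 is down to 1.84 Å.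

Last comes `CC1(C)C[C@@H]2C[C@@](C)(CN2C(=O)c2c[cH:19][c:18](-[c:24]3[cH:20]ccc4cccn[c:23]43)[c:25]([O:22]C)c2)C1`, case C, where C18-C24 ties a benzene ring to a quinoline, and the benzene ring carries, through an amide carbonyl, a bridged bicyclic amine with three methyl groups. Next to the axis of case C, C23 belongs to a fused ring, C20 bears a hydrogen, C25 bears a methoxy group and C19 bears a hydrogen. We keep the quinoline fixed on the board and bring the benzene ring round. In the flat form of case C C25 lines up with C20, and C19 with C23. The twist of one ring against the other of case C reads 0° at the transition state, against about 60° at the start and about 60° at the end. On the edge where C25 of case C faces C20, the closest contact at the transition state is O22···H20 at 1.91 Å.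

All three drawings now stand side by side, and we look at what they share. In each the step is a biaryl-type turn through the plane. The far ends of the drawings carry their own groups: the difluorophenyl ring, the cyclopropylamino group, the bridged amine. The molecules differ in more than the groups next to the axis. Now we turn from geometry to energy and start a column on the board. Gas-phase electronic energy is meant, measured from the first minimum. We write down a 28.3 kcal/mol barrier for case A. One starting conformer of each molecule was followed. Beside it we add a saddle point 19.9 kcal/mol above the start for case B, and then a saddle point 10.2 kcal/mol above the start for case C. The potential was trained to match ωB97M-V/def2-TZVPD. The step of case A ends 3.0 kcal/mol above its start. Each molecule has a single computed saddle point here, and others may exist. The end minus the start of case B comes to 0.0 kcal/mol, and the two count as level. End minus start of case C comes to 0.4 kcal/mol, and the two count as level. With the three barriers written in a column, we read them off in turn. From the lowest barrier to the highest the order is case C, case B, case A.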